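In `NC(=O)/C=[N:3]\C=[CH2:6]>>[H]/[C-:6]=C/[NH+:3]=C\C(N)=O`, the groups at the reacting atoms can be read directly from the drawing: C6 is the terminal methylene carbon of a vinyl group, and that vinyl group stands on the imine nitrogen N3. The steps of one class all share one pattern of changing bonds between the same elements; in this step a hydrogen-nitrogen bond forms and a carbon-hydrogen bond breaks; the members are steps that start from one molecule, taken from two public data sets and computed anew. Of a structure only the changing bonds, and which of them have an atom in common, decide on membership; 9 non-hydrogen atoms is the largest member's size. The reactant is an open chain with no formal charge. N3 carries no hydrogen; besides the vinyl group it bears a double bond to a carbon that holds one hydrogen and a primary carboxamide group. C6 holds two hydrogens, H6 among them, and its double bond runs to the one carbon that separates it from N3; that carbon carries a single hydrogen. H6 passes from C6 to N3 across this carbon: the C6-H6 bond breaks and the N3-H6 bond forms. New in the product are the N3-H6 bond and two formal charges: N3 now bears the former H6 and a positive charge, as an iminium nitrogen, and C6 bears its remaining hydrogen and a negative charge, with the molecule as a whole neutral. The geometries come from B3LYP-D3(BJ)/def2-SVP; the barriers, electronic energies in the gas phase, count from the minimum at the reactant end of the path. This step's barrier is 69.2 kcal/mol at M06-2X/def2-TZVP and 68.7 kcal/mol at ωB97M-V/def2-TZVP: it moves by -0.5 kcal/mol. That move has a median of -1.2 kcal/mol in its class (223 steps computed alike) and runs from -2.5 kcal/mol to 0.0 kcal/mol in eight of ten: this step lies inside that span. A median move of -1.2 kcal/mol is less than the scatter around it: the allowance counts for more than the median; for a next step of this class computed alike, add the class's median to its barrier at M06-2X/def2-TZVP and allow 1.3 kcal/mol either way for the barrier at ωB97M-V/def2-TZVP: the sum lay that near in eight of ten or more of the steps counted. Left as it stands, this step's 69.2 kcal/mol at M06-2X/def2-TZVP lies 0.5 kcal/mol from its barrier at ωB97M-V/def2-TZVP; the sum with the median, 68.0 kcal/mol, is 0.7 kcal/mol off, within the allowance; for this one step adding the median widens the miss. The 223 steps counted include this step.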